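`N#C[C:4]1=[CH:11][C@@H:7]2[CH:8]=[C:3](c3ccccc3)[C@H:5]1[CH2:10][CH2:2]2`

Start with what you can read off the drawing, and keep your eye on the groups beside the bridgehead carbons C5 and C7: `N#C[C:4]1=[CH:11][C@@H:7]2[CH:8]=[C:3](c3ccccc3)[C@H:5]1[CH2:10][CH2:2]2>>N#C[c:4]1[cH:5][c:3](-c2ccccc2)[cH:8][cH:7][cH:11]1.[CH2:10]=[CH2:2]`. As drawn, from left to right, this step is a retro-Diels-Alder loss of an alkene from a bicyclooctadiene to an arene.

What do you have on the left? One bicyclic molecule, in which three bridges of two carbons each join the bridgeheads C5 and C7. One bridge is the pair C4 and C11, joined by a double bond; another is the pair C3 and C8, also joined by a double bond; the third is the saturated pair C10 and C2, two methylene groups. Which groups sit next to the reacting atoms? The cyano group stands on C4 and the phenyl group on C3, and C5, which carries one hydrogen, lies between those two carbons. At C7, which also carries one hydrogen, the nearest ring carbons C8 and C11 bear hydrogen alone.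

And on the right? Two molecules: ethene, made of C10 and C2, and a benzene ring of C3, C4, C5, C7, C8 and C11, with the cyano and phenyl groups meta to each other across C5. Which bonds go? Two break, C7-C2 and C5-C10, and no pair of atoms gets a new bond. C10-C2 rises to a double bond. In the new ring, C7-C8, C7-C11, C3-C5 and C5-C4 gain double-bond character, while C8-C3 and C4-C11 lose double-bond character.

The class is one in which one molecule becomes two; a reaction energy here is the product side's energy less the reactant side's, taken between the separate, relaxed molecules of the two sides; geometries, harmonic frequencies and energies are all computed at B3LYP-D3(BJ)/def2-SVP in the gas phase. The electronic reaction energy of this step, 1.5 kcal/mol, becomes -3.3 kcal/mol with zero-point energy: the correction amounts to -4.8 kcal/mol. Splitting one molecule into two turns some vibrations into free motion; each vibration holds zero-point energy even at absolute zero, and the product side carries less of that energy. Whatever the class, over 8,144 computed steps in which one molecule becomes two, the largest with 24 non-hydrogen atoms, the corrections centre on a median of -3.8 kcal/mol, with four in five between -5.0 kcal/mol and -2.4 kcal/mol; where no class is known, take 3.8 kcal/mol off the electronic reaction energy and keep a margin of 1.4 kcal/mol. Within the class, over 149 counted steps, the correction has its median at -4.4 kcal/mol; -4.9 kcal/mol to -3.6 kcal/mol holds four of five; the step told here stands inside that range. On a further step of the class the estimate of the reaction energy with zero-point energy is its electronic reaction energy less 4.4 kcal/mol, give or take 0.8 kcal/mol (how far that range reaches from its median); both margins are on the correction between the two kinds of energy, neither on the level's own error. Worked on this step, the rule by the count of molecules gives -2.3 kcal/mol; computed: -3.3 kcal/mol; 1.0 kcal/mol apart, inside the count's margin of 1.4 kcal/mol. The class's rule yields 1.5 kcal/mol less 4.4 kcal/mol, that is -2.9 kcal/mol, and leaves 0.4 kcal/mol to the computed -3.3 kcal/mol: inside the class's margin of 0.8 kcal/mol; of the two the class's rule lands nearer.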